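Which bonds must be made and which must be given up when the ketene and the alkyne of `CC[C:9](CC)=[C:5]=O.CO[C:8]#[CH:2]>>CC[C:9]1(CC)[C:5](=O)[CH:2]=[C:8]1OC` combine, and what barrier does this step have? C9-C8 and C5-C2 are the two bonds to be made, while C9-C5 drops to a single bond and C2-C8 goes from a triple to a double bond. As drawn, from left to right, this step is a [2+2] cycloaddition of a ketene with an alkyne to a cyclobutenone. The ketene `CC[C:9](=[C:5]=O)CC` carries two ethyl groups on C9, and its C5 bears the oxygen as a carbonyl group. The alkyne `[CH:2]#[C:8]OC` is a terminal one, with a methoxy group bound through its oxygen to C8 and a single hydrogen on C2. The new four-membered ring in `CC[C:9]1(CC)[C:5](=O)[CH:2]=[C:8]1OC` runs through C9, C5, C2 and C8: C9 is a saturated ring carbon with both ethyl groups, C5 a ring carbonyl carbon, and C2 and C8 the alkene carbons of the ring, with the hydrogen on C2 and the methoxy group on C8. Both barriers are electronic energies in the gas phase, counted from the separated molecules, on geometries from B3LYP-D3(BJ)/def2-SVP. +3.0 kcal/mol: by so much this step's barrier moves from B3LYP-D3(BJ)/def2-SVP, 14.6 kcal/mol, to B3LYP-D3(BJ)/def2-TZVP, 17.6 kcal/mol. The class's own record, 102 steps computed alike: a median move of +3.0 kcal/mol, eight of ten from +2.2 kcal/mol to +4.3 kcal/mol: this step lies inside that span. For a next step computed alike, put the B3LYP-D3(BJ)/def2-TZVP barrier at the B3LYP-D3(BJ)/def2-SVP barrier plus the class's median, allowance 1.3 kcal/mol: of the steps counted, eight of ten or more bear that out. For this step the sum of 14.6 kcal/mol and the median is 17.6 kcal/mol; the barrier at B3LYP-D3(BJ)/def2-TZVP is 17.6 kcal/mol, 0.0 kcal/mol away, within the allowance; without the median the distance is 3.0 kcal/mol. The 102 steps counted include this step.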